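In the step drawn as `COC(=O)[C@@:5]12[C@@H](c3ncco3)C[C@@H:1]([CH:3]=[CH:2]1)[O:9][C:8]2=O>>COC(=O)[C:5]1=[CH:2][CH:3]=[CH:1]C[C@@H]1c1ncco1.O=[C:8]=[O:9]`, a methyl ester group sits on the reacting atom C5, and the neighbouring carbon of the saturated bridge bears an oxazolyl group, joined through the ring carbon between the ring nitrogen and the ring oxygen. The step drawn here, read from left to right, is a retro-Diels-Alder loss of carbon dioxide from the bicyclic adduct of a 2-pyrone and an alkene. The reactant `COC(=O)[C@:5]12[CH:2]=[CH:3][C@H:1](C[C@@H]1c1ncco1)[O:9][C:8]2=O` is a lactone with C5 and C1 as its bridgeheads. Three bridges of two atoms each span these bridgeheads: the alkene carbons C2 and C3, the lactone atoms C8 and O9, and the saturated pair of carbons. C5 is a quaternary carbon, bonded to the lactone carbonyl carbon C8. C1 carries one hydrogen and is bonded to the lactone ring oxygen O9. A methylene group stands next to C1, and C2 and C3 carry one hydrogen each. The product side holds two molecules. The cyclohexadiene `COC(=O)[C:5]1=[CH:2][CH:3]=[CH:1]C[C@@H]1c1ncco1` contains C5, C2, C3 and C1, and carbon dioxide `O=[C:8]=[O:9]` contains C8 and O9. The carbocycle of that diene has six ring atoms. C5-C8 breaks and C1-O9 breaks in the same step. No pair of atoms that stand apart in the reactant becomes bonded on the product side. C5-C2 rises to a double bond, and C3-C1 rises to a double bond. C2-C3 drops to a single bond. O9-C8 rises to a double bond, and C8 then holds two double bonds to oxygen. A reaction energy here is the product side's energy less the reactant side's, taken between the separate, relaxed molecules of the two sides; everything here is at B3LYP-D3(BJ)/def2-SVP in the gas phase, the geometries and harmonic frequencies too; throughout this class one molecule becomes two. This step's reaction energy is -7.6 kcal/mol in electronic energy and -10.8 kcal/mol with zero-point energy: a correction of -3.2 kcal/mol. Splitting one molecule into two turns some vibrations into free motion; each vibration holds zero-point energy even at absolute zero, and the product side carries less of that energy. Across all classes, over 8,144 computed steps in which one molecule becomes two (none larger than 24 non-hydrogen atoms), the corrections have their median at -3.8 kcal/mol; -5.0 kcal/mol to -2.4 kcal/mol holds four in five; without a class to go by, the estimate is the electronic reaction energy less 3.8 kcal/mol, give or take 1.4 kcal/mol. In this class by itself 384 steps are counted: a median correction of -3.6 kcal/mol, with four in five from -3.8 kcal/mol to -3.1 kcal/mol; the step told here stands inside that range. The class's rule gives a further step's reaction energy with zero-point energy as its electronic reaction energy less 3.6 kcal/mol, give or take 0.5 kcal/mol (how far that range reaches from its median); the margins told here describe the correction's spread, not the reaction energy's accuracy. For this step the count of molecules alone leads to -11.4 kcal/mol, the calculation to -10.8 kcal/mol: a gap of 0.6 kcal/mol, inside the count's margin of 1.4 kcal/mol. Worked with the class's median, -7.6 kcal/mol less 3.6 kcal/mol comes to -11.2 kcal/mol, 0.4 kcal/mol from the computed -10.8 kcal/mol, inside the class's margin of 0.5 kcal/mol; the nearer estimate is the class's.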